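`CO[C:3]([O:5][CH2:4][C:7](c1ccccc1)=[CH2:6])=[S:8]>>CO[C:3](=[O:5])[S:8][CH2:6][C:7](c1ccccc1)=[CH2:4]`

`CO[C:3]([O:5][CH2:4][C:7](C1CCCC1)=[CH2:6])=[S:8]>>CO[C:3](=[O:5])[S:8][CH2:6][C:7](C1CCCC1)=[CH2:4]`

As drawn, from left to right, either reaction is a [3,3] rearrangement of an O-allylic thiono compound to the S-allylic thiolo compound, drawn as one step.

Both reactions share one reacting frame. C3 carries a methoxy group, a double bond to S8 and a single bond to O5. O5 is bonded to the methylene carbon C4, C4 to C7, and C7 by a double bond to the terminal methylene carbon C6. The reacting atoms run as a chain of six: S8, C3, O5, C4, C7, C6. In the phenyl member and the cyclopentyl member alike, S8-C6 forms between the two ends of this chain and O5-C4 breaks at its middle. C3-O5 rises to a double bond and S8-C3 drops to a single bond; in the allyl part, C4-C7 rises to a double bond and C7-C6 drops to a single bond. The one group that is changed stands on C7, the middle carbon of the allyl part. C7 lies next to C4, where a bond breaks, and next to C6, where a bond forms. The phenyl member carries a phenyl ring of six carbons at this position, the cyclopentyl member a saturated ring of five carbons. Each product has C3 double-bonded to O5, with the methoxy group still in place, and S8 bonded to C6; C4 is now the terminal methylene carbon.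

A barrier means, for both members, the height above the reactant at its lowest located minimum; the level B3LYP-D3(BJ)/def2-SVP and the gas phase apply to every barrier here; both kinds of energy are computed on one set of geometries, optimised at B3LYP-D3(BJ)/def2-SVP, with the harmonic frequencies from there; no lower barrier is named where the two lie within 1.0 kcal/mol; a free energy here means 298.15 K and an ideal gas at 1 atm for every molecule.

The phenyl member comes to a barrier of 23.7 kcal/mol in electronic energy, the cyclopentyl member to one of 25.9 kcal/mol; the gap is 2.2 kcal/mol, and the lower barrier is the phenyl member's.

For the phenyl member the barrier in free energy is 23.4 kcal/mol, for the cyclopentyl member it is 25.0 kcal/mol; the phenyl member's is the lower by 1.6 kcal/mol.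

The phenyl member's barrier moves by -0.3 kcal/mol from electronic energy to free energy, the cyclopentyl member's by -0.9 kcal/mol: the gap (the cyclopentyl member's barrier less the phenyl member's) goes from +2.2 kcal/mol to +1.6 kcal/mol and so moves by 0.6 kcal/mol.

Taking the counted pairs of the class together, 143 pairs of 121 reactions, a barrier's move has a median size of 0.8 kcal/mol, a gap's move one of 0.5 kcal/mol, and eight of ten gaps move by no more than 1.1 kcal/mol; of the 79 pairs whose gap is called in electronic energy, the order in free energy is the same in 61, the reverse in none and too close to call in 18; this pair is among those counted.

As for a further pair of this class, carry the gap over from electronic energy to free energy unchanged and allow 1.1 kcal/mol, which covers eight cases of ten; a single barrier moves further, though by less than twice as much: 0.8 kcal/mol in the median against 0.5 kcal/mol; none of these numbers says how accurate the harmonic treatment is.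

With 0.6 kcal/mol, the move of this pair's gap lies within the allowance of 1.1 kcal/mol; and the order stands: the lower barrier is the phenyl member's in electronic energy and in free energy.

How often such an estimate holds was counted on some computed cases of the class; for further cases it may hold less often.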